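The bonds to be made and broken are read from the drawn reaction, `C[C:7](/[CH:5]=[C:6](/c1cc(F)cc(F)c1)[CH:8]=[CH2:2])=[C:9]=O>>C[C:7]1=[CH:5][C:6](c2cc(F)cc(F)c2)=[CH:8][CH2:2][C:9]1=O`, and the one to be made is C9-C2. The step drawn here, read from left to right, is a six-electron ring closure of a dienylketene to a cyclohexa-2,4-dienone.

The reactant is an open chain. Its ketene end is C9, which carries the oxygen by a double bond and is doubly bonded to C7. C7 bears a methyl group and is singly bonded to C5. C5 carries one hydrogen and is doubly bonded to C6, and across that double bond C7 and C8 stand cis. C6 bears the difluorophenyl group, whose two fluorine atoms sit meta to the ring carbon bound to C6, and C6 is singly bonded to C8. C8 carries one hydrogen and is doubly bonded to C2, the methylene end of the chain. The two ends of the chain are thus C9 and C2, and the new bond joins them.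

No bond breaks outright: the other five changes are changes of bond order. C9-C7 drops to a single bond, C5-C6 drops to a single bond, and C8-C2 drops to a single bond. C7-C5 rises to a double bond, and C6-C8 rises to a double bond. The product is a six-membered carbon ring closed by C9-C2, in which C9 is a ketone carbon that keeps its oxygen and C2 is a ring methylene, while the methyl group stays on C7 and the difluorophenyl group on C6.

Barriers from the minimum at the reactant end of the path, in electronic energy, in the gas phase, on geometries optimised at B3LYP-D3(BJ)/def2-SVP. This step's barrier is 6.4 kcal/mol at B3LYP-D3(BJ)/def2-SVP and 7.4 kcal/mol at B3LYP-D3(BJ)/def2-TZVP: it moves by +1.0 kcal/mol. Among the 44 steps of its class computed alike the median move is +1.0 kcal/mol; between +0.9 kcal/mol and +1.2 kcal/mol lie eight of ten: this step lies inside that span. What to allow for on a next step of this class computed alike: 0.2 kcal/mol around the barrier at B3LYP-D3(BJ)/def2-SVP with the class's median added, as in eight of ten or more of these steps. For this step too the sum came within the allowance: 7.4 kcal/mol, 0.0 kcal/mol from its barrier at B3LYP-D3(BJ)/def2-TZVP.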